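Bonds to make and break in `Fc1cccc([CH2:1][OH:7])c1.C/[CH:6]=[N:4]/C>>Fc1cccc([CH:1]=[O:7])c1.C[CH2:6][NH:4]C`: H1-C6 and H7-N4 are the new ones, H1-C1 and O7-H7 are the ones lost. The step drawn here, read from left to right, is an uncatalysed transfer of two hydrogens from an alcohol to an imine.

Notes on the two molecules. The alcohol is `[OH:7][CH2:1]c1cccc(F)c1`, a benzyl alcohol with a fluorine on the ring, meta to the carbon that carries the hydroxyl group. Its reacting carbon C1 bears the ring, O7, H1 and one unnamed hydrogen, and O7 bears C1 and H7. The ring and its fluorine carry no changing bond. The imine is `C/[CH:6]=[N:4]/C`: C6 bears a methyl group and one hydrogen, N4 bears a methyl group and no hydrogen, and the two methyl groups are drawn trans across the C6-N4 double bond. All four species are neutral as drawn.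

Both transferred hydrogens come from the alcohol, one from carbon and one from oxygen. H1 goes from C1 to C6, and H7 goes from O7 to N4. The two atoms that give up hydrogen, C1 and O7, are neighbours; so are the two that take it, C6 and N4. C1-O7 rises to a double bond and C6-N4 drops to a single bond.

New on the right: `[O:7]=[CH:1]c1cccc(F)c1` is the aldehyde, with C1 bearing the ring, one hydrogen and the double bond to O7, and `C[CH2:6][NH:4]C` is a secondary amine, with the former H7 on N4 and the former H1 on C6, which makes C6 the methylene carbon of an ethyl group on nitrogen.

Electronic energies in the gas phase, barriers from the separated molecules; both levels on geometries from B3LYP-D3(BJ)/def2-SVP. From B3LYP-D3(BJ)/def2-SVP to B3LYP-D3(BJ)/def2-TZVP this step's barrier goes from 15.7 kcal/mol to 20.8 kcal/mol: by +5.1 kcal/mol. Among the 62 steps of its class computed alike the median move is +5.8 kcal/mol; between +5.1 kcal/mol and +6.8 kcal/mol lie eight of ten: this step lies at the lower edge of that span. What to allow for on a next step of this class computed alike: 1.0 kcal/mol around the barrier at B3LYP-D3(BJ)/def2-SVP with the class's median added, as in eight of ten or more of these steps. On this step itself 15.7 kcal/mol with the median added gives 21.5 kcal/mol, 0.7 kcal/mol from the 20.8 kcal/mol at B3LYP-D3(BJ)/def2-TZVP: within that allowance; without the median added the miss is 5.1 kcal/mol; this step is itself among the 62 steps counted.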